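Seeing `C1CC1[C:2]([CH:4]=[CH2:7])=[CH2:6].CO/[CH:9]=[CH:3]/C#N>>CO[C@@H:9]1[CH2:6][C:2](C2CC2)=[CH:4][CH2:7][C@H:3]1C#N`, the forecaster pictured the four-carbon chain C6, C2, C4, C7 closing onto the two carbons C9 and C3 to give a six-membered ring. The step drawn here, read from left to right, is a Diels-Alder reaction. Partner A is `[CH2:7]=[CH:4][C:2](=[CH2:6])C1CC1`, which bears C2, C4, C6 and C7, and partner B is `CO/[CH:9]=[CH:3]/C#N`, which bears C3 and C9.

Read off the drawing, C7-C3 and C6-C9 are the two new bonds. C4-C2 rises to a double bond, while C7-C4, C2-C6 and C3-C9 each drop to a single bond. The cyclopropyl ring is attached to C2, the methoxy group to C9 and the cyano group to C3. The ring of the product runs C9, C6, C2, C4, C7, C3 and back to C9.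

The forecaster reasoned that the cyclopropyl group on C2 would make C6 the most electron-rich end of partner A. It mistook C3 for the electrophilic end of partner B because of its cyano group, which in fact makes the far carbon, C9, the electrophilic end. It concluded that C7-C3 should be the more advanced of the forming bonds at the transition state and the shorter one. The forecaster expected C6-C9 to be less advanced and noticeably longer, in the mistaken belief that it would join two donor-activated positions, though the methoxy group in fact enriches C3, not C9. The forecaster argued that the methoxy group on C9 would push electron density into partner B and blunt the activation from the cyano group. It judged that this should make partner B a weaker partner and raise the barrier somewhat. The forecaster reasoned that a strongly exothermic step should reach its transition state with the new bonds still long and partner A only moderately distorted. It concluded that the transition state would be early.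

The calculation locates a saddle point with a single imaginary frequency of 538i cm-1, and along the path the bonds change in one stage. Start with the bond to the cyano-bearing carbon. The optimised structure has C7-C3 at 2.38 Å at the transition state, and the forecast of 2.12 Å for C7-C3 turned out 0.26 Å too short. On the methoxy-bearing side the structure shows C6-C9 at 2.07 Å. The forecast of 2.40 Å for C6-C9 turned out 0.33 Å too long. C6-C9 at the transition state, 2.07 Å, is shorter than C7-C3, 2.38 Å. For a yardstick, the path ends with C7-C3 at 1.55 Å at the product end of the path and C6-C9 at 1.55 Å.

A second measure helps here: by bond order is meant the Wiberg bond order in the IAO basis, by charge the IAO charge, at B3LYP-D3(BJ)/def2-SVP. The forming bonds stand at C7-C3 with a bond order of 0.31 at the transition state and C6-C9 with a bond order of 0.46. Measured against the whole change, C7-C3 has made 31% of its change in bond order, and C6-C9 has made 47% of its change in bond order. At the transition state, C7-C3 is less advanced than C6-C9, with a synchronicity of 0.80 at the transition state. As for the motion across the saddle point, C7-C3 makes up 38% of the stretching of the two forming bonds in the imaginary mode, and C6-C9 makes up 62% of the stretching of the two forming bonds in the imaginary mode.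

The chain of partner A has reached C4-C2 with a bond order of 1.34 at the transition state, C7-C4 with a bond order of 1.55 and C2-C6 with a bond order of 1.38. In partner B the old double bond stands at C3-C9 with a bond order of 1.31. Between the two molecules, partner A has given up 0.09 e of charge at the transition state, and partner B has taken up 0.09 e of charge at the transition state. On the frontier orbitals, the gap from the HOMO of partner B to the LUMO of partner A at B3LYP-D3(BJ)/def2-SVP, 6.2 eV, is larger than the gap from the HOMO of partner A to the LUMO of partner B at B3LYP-D3(BJ)/def2-SVP, 5.4 eV.

How far along the path does the structure stand? On average the two forming bonds stand at 39% of their change in bond order at the transition state. The blind forecast that the transition state would be early holds: the transition state is early.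

That leaves the energies. Unless something else is named, barriers are counted from the separated molecules and given in electronic energy, in the gas phase, at B3LYP-D3(BJ)/def2-TZVP//B3LYP-D3(BJ)/def2-SVP. For the step as drawn the calculation gives a reaction energy of -32.5 kcal/mol in electronic energy between the separate, relaxed molecules of the two sides at B3LYP-D3(BJ)/def2-TZVP//B3LYP-D3(BJ)/def2-SVP in the gas phase. The climb to the transition state comes out as a barrier of 21.5 kcal/mol in electronic energy above the separated molecules at B3LYP-D3(BJ)/def2-TZVP//B3LYP-D3(BJ)/def2-SVP in the gas phase. The blind forecast of 19.5 kcal/mol for the barrier in electronic energy above the separated molecules at B3LYP-D3(BJ)/def2-TZVP//B3LYP-D3(BJ)/def2-SVP in the gas phase turned out 2.0 kcal/mol too low, which counts as a hit. This step's reaction energy is better taken from ωB97M-V/def2-TZVP, which on the same geometries gives -41.9 kcal/mol.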